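Let us put `C=[C:6](/[CH:4]=[CH:1]\C)[C:9](N)(O)[OH:2]` on the board and begin where the forecaster began. The forecaster pictured one cyclic transition state in which electrons shift round a ring of six reacting atoms. The drawn structures say what must happen: O2-H2 breaks, C1-H2 forms, C9-C6 breaks, and we end with `NC(=O)O` and `C=C=CCC`.

On the barrier, the forecaster reasoned from C9, which carries an amino group and two hydroxyl groups. It reasoned that such a carbon should profit from the carbonyl it acquires on fragmentation, and that the lone pairs next to it should weaken the bond to C6. The forecaster argued that the departing carbon fragment is conjugated, so the transition state should enjoy delocalisation over C6, C4 and C1. Against this the forecaster thought that the cumulated double bonds of the product should cost something, and that carrying H2 to the other end of the diene would be geometrically demanding. On balance it expected a barrier somewhat below that of an ordinary fragmentation of this type.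

On geometry, the forecaster expected the hydrogen to be partly transferred, with both of its bonds stretched. The forecaster judged that the carbonyl would develop late while the hydrogen would stand near the midpoint of its transfer, so it guessed a central transition state.

Now we turn to the optimised saddle point, and we start with the hydrogen. On the carbon side we find C1-H2 at 1.43 Å at the transition state; the forecast of 1.40 Å for C1-H2 came out 0.03 Å too short, which counts as a hit. On the oxygen side the structure has O2-H2 at 1.20 Å, against O2-H2 at 0.97 Å at the reactant end of the path. For this bond, the blind forecast of 1.15 Å for O2-H2 at the transition state came out 0.05 Å too short, which counts as a hit. The third bond of the ring shows C9-C6 at 2.17 Å, and we set beside it C9-C6 at 1.53 Å at the reactant end of the path. The motion across the saddle point has a single imaginary frequency of 1477i cm-1.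

How far have the bonds come? One convention beforehand: by bond order is meant the Wiberg bond order in the IAO basis, by charge the IAO charge, at B3LYP-D3(BJ)/def2-SVP. Bond by bond, C1-H2 stands at 38% of its change in bond order at the transition state, and O2-H2 stands at 44% of its change in bond order. For the carbon-carbon bond, C9-C6 stands at 63% of its change in bond order. We also note that on average the three forming and breaking bonds stand at 48% of their change in bond order. The blind forecast that the transition state would be central holds: the saddle point is central.

That leaves the height of the climb. Let us fix the convention: what follows is electronic energy at ωB97M-V/def2-TZVP on geometries from B3LYP-D3(BJ)/def2-SVP in the gas phase wherever nothing else is named, with each barrier counted from the minimum at the reactant end of the path. With the geometry-level functional we get a barrier in electronic energy above the minimum at the reactant end of the path at B3LYP-D3(BJ)/def2-SVP in the gas phase that comes to 44.5 kcal/mol. A second functional yields a barrier in electronic energy above the minimum at the reactant end of the path at M06-2X/def2-TZVP//B3LYP-D3(BJ)/def2-SVP in the gas phase that comes to 51.9 kcal/mol. The fragmentation itself comes with a -7.7 kcal/mol reaction energy in electronic energy between the minima at the two ends of the path at ωB97M-V/def2-TZVP//B3LYP-D3(BJ)/def2-SVP in the gas phase. Finally, the calculation gives a barrier in electronic energy above the minimum at the reactant end of the path at ωB97M-V/def2-TZVP//B3LYP-D3(BJ)/def2-SVP in the gas phase that comes to 53.1 kcal/mol. The blind forecast of 32.0 kcal/mol for the barrier in electronic energy above the minimum at the reactant end of the path at ωB97M-V/def2-TZVP//B3LYP-D3(BJ)/def2-SVP in the gas phase came out 21.1 kcal/mol too low.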